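Look at the two partners as drawn, and begin with what sits on the atoms that will react. In `COC(=O)[C:8]#[N+:9][N-:1]C` a methyl group sits on N1, which carries the formal negative charge. Its neighbour N9 carries the formal positive charge and is joined to C8 by a triple bond. C8 bears the methyl ester group. In `CCC[C:4]#[N:6]` a propyl chain sits on C4, C4 is joined to N6 by a triple bond, and N6 bears no group at all. Now you can write the whole change as `COC(=O)[C:8]#[N+:9][N-:1]C.CCC[C:4]#[N:6]>>CCC[c:4]1[n:1](C)[n:9][c:8](C(=O)OC)[n:6]1`.

As drawn, from left to right, this step is a 1,3-dipolar cycloaddition of a nitrile imine to a nitrile.

Read the right-hand side and you find a ring of five atoms, running C4, N1, N9, C8, N6 and back to C4. The methyl group stays on N1, the ester group stays on C8 and the propyl chain stays on C4. N9 now stands between N1 and C8, and N6 stands between C8 and C4. Every atom of both partners is still there, and the formal charges on N1 and N9 are gone. Two bonds form: C8-N6 joins the ester-bearing carbon to the nitrile nitrogen, and N1-C4 joins the methylated nitrogen to the carbon with the propyl chain. Two things stay open, and you will meet each of them on the way along the path: where the transition state lies, and the order in which the two new bonds change.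

For the energies along the way, barriers are counted from the complex of the two partners; unless something else is named they are given in electronic energy, in the gas phase, at B3LYP-D3(BJ)/def2-SVP. For the bonds, bond orders are Wiberg bond orders in the IAO basis.

Take the pairs C8 and N6, and N1 and C4: at 2% of the stretch of the path in which the bonds change the electronic energy at B3LYP-D3(BJ)/def2-SVP in the gas phase is 12.9 kcal/mol above the complex of the two partners, with C8-N6 at 2.38 Å (bond order 0.09), N1-C4 at 2.67 Å (0.05).

Where does the transition state lie? The transition state comes at 22% of the stretch of the path in which the bonds change. How high does it stand? The calculation gives a barrier in electronic energy above the complex of the two partners at B3LYP-D3(BJ)/def2-SVP in the gas phase that comes to 15.4 kcal/mol, and a barrier in electronic energy above the complex of the two partners at ωB97M-V/def2-TZVP//B3LYP-D3(BJ)/def2-SVP in the gas phase that comes to 17.0 kcal/mol stands right beside it. How far along is it in bond order? The two forming bonds have made 16% of their change in bond order at the transition state, on average: by that measure (under 40% early, over 60% late) it is early; where it lies on the way, in per cent of the stretch, is another measure.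

Do the two new bonds change together or one after the other? Along the path C8-N6 changes before N1-C4. C8-N6 is half changed at 40% of the stretch of the path in which the bonds change, and N1-C4 is half changed at 70% of that stretch. The path has a single stage.

Now return to C8 and N6, and to N1 and C4: at 49% of the stretch of the path in which the bonds change the electronic energy at B3LYP-D3(BJ)/def2-SVP in the gas phase is 1.1 kcal/mol above the complex of the two partners, with C8-N6 at 1.58 Å (bond order 0.87), N1-C4 at 2.28 Å (0.35).

At 49% of that stretch the path is not yet at its end: the energy there lies 71.9 kcal/mol above the minimum at the product end of the path. The step comes with a -70.8 kcal/mol reaction energy in electronic energy between the minima at the two ends of the path at B3LYP-D3(BJ)/def2-SVP in the gas phase.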